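Before anything is claimed about this step, one thing has to be known: where the frontier orbitals of the two molecules lie in `C[N-:5][N+:7]#[C:9]C(F)(F)F.Fc1cc(F)cc([C:6]#[N:3])c1>>C[n:5]1[n:7][c:9](C(F)(F)F)[n:3][c:6]1-c1cc(F)cc(F)c1`. The step drawn here, read from left to right, is a 1,3-dipolar cycloaddition of a nitrile imine to a nitrile. Partner A is `C[N-:5][N+:7]#[C:9]C(F)(F)F`, which bears N5, N7 and C9, and partner B is `[N:3]#[C:6]c1cc(F)cc(F)c1`, which bears N3 and C6. The level is B3LYP-D3(BJ)/def2-SVP in the gas phase and the energies are given in free energy (harmonic, 1 atm), unless something else is named; a barrier is counted from the separated molecules.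

Which levels are on offer? Partner A has the HOMO of partner A at -7.0 eV at B3LYP-D3(BJ)/def2-SVP and the LUMO of partner A at -1.4 eV at B3LYP-D3(BJ)/def2-SVP. Partner B has the HOMO of partner B at -7.7 eV at B3LYP-D3(BJ)/def2-SVP and the LUMO of partner B at -2.1 eV at B3LYP-D3(BJ)/def2-SVP. Which pairing of a filled orbital with an empty one is the closer? The gap from the HOMO of partner A to the LUMO of partner B at B3LYP-D3(BJ)/def2-SVP, 4.9 eV, is smaller than the gap from the HOMO of partner B to the LUMO of partner A at B3LYP-D3(BJ)/def2-SVP, 6.3 eV.

That settles nothing yet about the atoms, so back to the drawing. Two bonds have to form, C9-N3 and N5-C6, and a ring of five atoms closes. The trifluoromethyl group sits on C9, the methyl group on N5 and the difluorophenyl ring on C6. Three questions stay open. Do the two new bonds grow in a single passage, or does the path stop at an intermediate? Which of them starts to change ahead of the other? And what becomes of the bonds already present?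

The saddle point shows C9-N3 at 2.05 Å and N5-C6 at 2.46 Å at the transition state. The product has C9-N3 measuring 1.35 Å at the product end of the path and N5-C6 measuring 1.37 Å. Distances alone say nothing about electrons, so a second measure is needed. The bond orders are of Wiberg's kind, in the IAO basis and the charges are IAO charges. The new bonds appear with C9-N3 with a bond order of 0.30 at the transition state and N5-C6 with a bond order of 0.15. The bonds already in place carry N7-N5 with a bond order of 1.52, C9-N7 with a bond order of 1.95 and N3-C6 with a bond order of 2.62. How far along the change are the new ones? C9-N3 stands at 22% of its change in bond order, and N5-C6 stands at 12% of its change in bond order. On average the two forming bonds stand at 17% of their change in bond order, and this is an early transition state. As for the sequence, along the path C9-N3 changes before N5-C6. The path runs in one stage, and the calculation assigns a synchronicity of 0.69 at the transition state.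

Do the atoms themselves show electrons moving between the partners by this point? C9 carries -0.10 e on C9 at the reactant end of the path and then 0.00 e on C9 at the transition state. N3 carries -0.23 e on N3 at the reactant end of the path and then -0.22 e on N3 at the transition state.

How high is the pass? With the saddle point and the minima on both sides kept as optimised at B3LYP-D3(BJ)/def2-SVP, the barrier in free energy (harmonic, 1 atm) above the separated molecules in the gas phase comes to 17.6 kcal/mol at B3LYP-D3(BJ)/def2-SVP, 22.4 kcal/mol at M06-2X/6-311+G(d,p), 22.2 kcal/mol at ωB97M-V/def2-TZVP and 24.3 kcal/mol at ωB97X-D/def2-TZVP.

A sceptic still asks what that climb is made of, in electronic energy, once each partner has been bent into shape. The 13.8 kcal/mol of electronic energy to distort partner A, the 2.4 kcal/mol of electronic energy to distort partner B and the electronic interaction energy of -12.2 kcal/mol between them add up to the barrier of 4.0 kcal/mol in electronic energy above the separated molecules at B3LYP-D3(BJ)/def2-SVP in the gas phase.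

Where does the step end? The path closes with a reaction energy of -67.9 kcal/mol in free energy (harmonic, 1 atm) between the separate, relaxed molecules of the two sides at B3LYP-D3(BJ)/def2-SVP in the gas phase.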